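Question: for the ring-forming addition `CC(C)[C:6]#[N+:3][O-:8].CS[CH:1]=[CH2:5]>>CS[C@@H:1]1[O:8][N:3]=[C:6](C(C)C)[CH2:5]1`, how far does the computed barrier differ from one level of theory to another when the geometries stay the same?

Answer. Start with the groups on the reacting atoms. In `CC(C)[C:6]#[N+:3][O-:8]`, C6 carries an isopropyl group and is drawn with a triple bond to N3; N3 has a formal positive charge and O8, at the end of the chain, a formal negative one. In `CS[CH:1]=[CH2:5]`, C1 bears the methylthio group and one hydrogen, while C5 is an unsubstituted methylene end. The product `CS[C@@H:1]1[O:8][N:3]=[C:6](C(C)C)[CH2:5]1` tells which ends meet. C6-C5 forms, joining the carbon with the isopropyl group to the methylene end. O8-C1 forms, placing the oxygen on the carbon that holds the sulfur. C6-N3 drops to a double bond, and C5-C1 drops to a single bond. The product is a ring of five atoms as drawn, and C1 in it is a stereocentre.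

At the saddle point the reacting atoms form a ring of five atoms. The saddle point and the minima on both sides were optimised at B3LYP-D3(BJ)/def2-SVP in the gas phase; each other level enters as a single point on those structures.

Two things are open. What does going from the level of the geometries to each of the three other levels do to the barrier? And how high does the barrier stand at each of them?

An energy needs its convention stated: unless something else is named, an energy here is an electronic energy at B3LYP-D3(BJ)/def2-SVP in the gas phase, and a barrier is counted from the separated molecules.

The shifts come before the barriers, taken by name of the level. Keeping the name of the geometry level's functional and going to the other basis set, set against B3LYP-D3(BJ)/def2-SVP, B3LYP/6-31G(d)//B3LYP-D3(BJ)/def2-SVP raises the barrier, counted from the separated molecules, by 5.7 kcal/mol, both in electronic energy in the gas phase (this shift includes the effect of dropping the dispersion correction). With that basis set kept and the other functional in place, set against B3LYP-D3(BJ)/def2-SVP, M06-2X/6-31G(d)//B3LYP-D3(BJ)/def2-SVP raises the barrier, counted from the separated molecules, by 4.1 kcal/mol, both in electronic energy in the gas phase. With the triple-zeta basis set, set against B3LYP-D3(BJ)/def2-SVP, M06-2X/def2-TZVP//B3LYP-D3(BJ)/def2-SVP raises the barrier, counted from the separated molecules, by 7.8 kcal/mol, both in electronic energy in the gas phase.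

Now the barriers themselves, in the same order of levels. The starting value is a barrier of 5.5 kcal/mol in electronic energy above the separated molecules at B3LYP-D3(BJ)/def2-SVP in the gas phase. The single point that comes next in the order yields a barrier of 11.2 kcal/mol in electronic energy above the separated molecules at B3LYP/6-31G(d)//B3LYP-D3(BJ)/def2-SVP in the gas phase. The third level in the order has a barrier of 9.5 kcal/mol in electronic energy above the separated molecules at M06-2X/6-31G(d)//B3LYP-D3(BJ)/def2-SVP in the gas phase. For the fourth level the result is a barrier of 13.2 kcal/mol in electronic energy above the separated molecules at M06-2X/def2-TZVP//B3LYP-D3(BJ)/def2-SVP in the gas phase.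

The reaction energies are a separate matter, again level by level. The addition shows a reaction energy in electronic energy between the separate, relaxed molecules of the two sides at B3LYP-D3(BJ)/def2-SVP in the gas phase that comes to -44.8 kcal/mol. The next entry is a reaction energy in electronic energy between the separate, relaxed molecules of the two sides at B3LYP/6-31G(d)//B3LYP-D3(BJ)/def2-SVP in the gas phase that comes to -41.6 kcal/mol. Then comes a reaction energy in electronic energy between the separate, relaxed molecules of the two sides at M06-2X/6-31G(d)//B3LYP-D3(BJ)/def2-SVP in the gas phase that comes to -54.6 kcal/mol. The series closes with a reaction energy in electronic energy between the separate, relaxed molecules of the two sides at M06-2X/def2-TZVP//B3LYP-D3(BJ)/def2-SVP in the gas phase that comes to -46.7 kcal/mol.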